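Question: when `[CH2-]/[N+](C)=C/C(C)=O` meets `C=C(C)C`, which two bonds does each of the two possible orientations make, and what does the calculation give for the barriers of the two paths?

Start with the groups on the reacting atoms. In `CC(=O)/[CH:4]=[N+:6](\C)[CH2-:7]`, C4 carries an acetyl group and one hydrogen and is double-bonded to N6. N6 carries a methyl group and a formal positive charge. C7, at the other end of this three-atom unit, is a methylene carbon with a formal negative charge and no substituent beyond its two hydrogens. In `C[C:2](C)=[CH2:1]`, C2 carries two methyl groups, and C1 is the unsubstituted methylene end of the double bond. Each molecule brings one substituted and one unsubstituted reacting carbon, and these can meet in two ways.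

On the substituted carbon at substituted carbon path, `CC(=O)/[CH:4]=[N+:6](\C)[CH2-:7].C[C:2](C)=[CH2:1]>>CC(=O)[C@H:4]1[N:6](C)[CH2:7][CH2:1][C:2]1(C)C`, C4 bonds to C2 and C7 bonds to C1. The new bonds are C4-C2 and C7-C1, and the product is `CC(=O)[C@H]1N(C)CCC1(C)C`, with the dimethyl carbon attached directly to the carbon that bears the acetyl group. On the substituted carbon at unsubstituted carbon path, `CC(=O)/[CH:4]=[N+:6](\C)[CH2-:7].C[C:2](C)=[CH2:1]>>CC(=O)[C@H:4]1[N:6](C)[CH2:7][C:2](C)(C)[CH2:1]1`, the pairing is swapped. The new bonds are C4-C1 and C7-C2, and the product is `CC(=O)[C@@H:4]1[CH2:1][C:2](C)(C)[CH2:7][N:6]1C`, with a ring methylene between those two carbons. Both products hold a five-membered ring containing N6, and the C4-N6 double bond of the first molecule and the carbon-carbon double bond of the second molecule drop to single bonds in each.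

One convention applies to all that comes: bond orders are Wiberg bond orders in the IAO basis, at B3LYP-D3(BJ)/def2-SVP. The fork leaves these questions open. How long are the two new bonds at each transition state, and how far has each come? How high is each barrier? Do the two paths differ in reaction energy?

Each path runs through a transition state in which the acetyl carbonyl group is s-cis to the reacting C4-N6 double bond. Take the substituted carbon at substituted carbon path. Its saddle point has C4-C2 at 2.60 Å and C7-C1 at 2.19 Å at the transition state of the substituted carbon at substituted carbon path. How far have these two bonds come on the way to the product? C4-C2 has covered 23% of the way to its product bond order, and C7-C1 has covered 38% of the way to its product bond order.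

Now the substituted carbon at unsubstituted carbon path, with the other pairing of carbons. Here the optimised structure has C4-C1 at 2.43 Å and C7-C2 at 2.26 Å at the transition state of the substituted carbon at unsubstituted carbon path. Bond by bond, C4-C1 has covered 28% of the way to its product bond order, and C7-C2 has covered 34% of the way to its product bond order.

Energies come next. Here the level is ωB97M-V/def2-TZVP//B3LYP-D3(BJ)/def2-SVP in the gas phase, energies are told in electronic energy and a barrier is measured from the separated molecules, save where something else is named. With both transition states in hand, the barrier in electronic energy above the separated molecules at ωB97M-V/def2-TZVP//B3LYP-D3(BJ)/def2-SVP in the gas phase on the substituted carbon at unsubstituted carbon path, 7.4 kcal/mol, and that on the substituted carbon at substituted carbon path, 6.6 kcal/mol, are about the same. Put as one gap, the barrier in electronic energy above the separated molecules at ωB97M-V/def2-TZVP//B3LYP-D3(BJ)/def2-SVP in the gas phase of the substituted carbon at substituted carbon path and that of the substituted carbon at unsubstituted carbon path lie 0.8 kcal/mol apart, which counts as about the same. For the verdict on the two paths, the substituted carbon at substituted carbon path and the substituted carbon at unsubstituted carbon path lie too close to name a winner.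

What sets the two transition states apart? Take the geometry of each in turn. For the pairing of the two substituted carbons, C7-C1 at the transition state of the substituted carbon at substituted carbon path, 2.19 Å, is shorter than C4-C2, 2.60 Å. For the swapped pairing, C7-C2 at the transition state of the substituted carbon at unsubstituted carbon path, 2.26 Å, is shorter than C4-C1, 2.43 Å. As for the position along the path, the transition state is early in both paths.

Then the products: the reaction energy in electronic energy between the separate, relaxed molecules of the two sides at ωB97M-V/def2-TZVP//B3LYP-D3(BJ)/def2-SVP in the gas phase on the substituted carbon at substituted carbon path, -58.4 kcal/mol, is higher than that on the substituted carbon at unsubstituted carbon path, -59.7 kcal/mol. The same two saddle points appear in a second comparison of barriers: the barrier in electronic energy above the separated molecules at B3LYP-D3(BJ)/def2-SVP in the gas phase on the substituted carbon at substituted carbon path, 2.2 kcal/mol, is lower than that on the substituted carbon at unsubstituted carbon path, 3.9 kcal/mol.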